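In the reaction `C[N:6]1[C:9](=[O:5])[C:8](=O)[C:1](Cl)=[C:2]1c1ccncc1>>C/[N:6]=[C:2](\c1ccncc1)[C:1](Cl)=[C:8]=O.[C-:9]#[O+:5]`, a methyl group sits on N6, the carbonyl oxygen O5 sits on C9, and a second carbonyl oxygen sits on the adjacent C8. The step drawn here, read from left to right, is a loss of carbon monoxide from a pyrrole-2,3-dione to an imidoylketene. The reactant, `C[N:6]1[C:9](=[O:5])[C:8](=O)[C:1](Cl)=[C:2]1c1ccncc1`, is a five-membered ring of one nitrogen and four carbon atoms. Its two carbonyl groups stand next to each other in the ring. The ring carbon C1 bears a chlorine atom, and C2, which is bonded to both C1 and N6, bears a pyridyl ring attached through the carbon opposite the pyridine nitrogen. The product side holds two molecules. One is the imidoylketene `C/[N:6]=[C:2](/[C:1](Cl)=[C:8]=O)c1ccncc1`, an open chain with the imine nitrogen N6 at one end and the ketene oxygen on C8 at the other. The second is carbon monoxide, `[C-:9]#[O+:5]`, which consists of C9 and O5. Two bonds break: N6-C9 and C9-C8. These are the two ring bonds of C9, so the ring opens and C9 departs with O5 as its sole partner. The drawing shows a new bond between no pair of atoms that stood apart in the reactant; its changes on the remaining bonds are changes of bond multiplicity. N6-C2 rises to a double bond, and C1-C2 drops to a single bond. C8-C1 rises to a double bond, which gives C8 a double bond on each side. C9-O5 rises to a triple bond, drawn with a formal negative charge on C9 and a formal positive charge on O5. The level is B3LYP-D3(BJ)/def2-SVP in the gas phase, for geometries and harmonic frequencies too; throughout this class one molecule becomes two; for both reaction energies the reactant side's energy is taken off the product side's: a difference between the separate, relaxed molecules of the two sides. This step's reaction energy is 45.8 kcal/mol in electronic energy and 41.0 kcal/mol with zero-point energy: a correction of -4.8 kcal/mol. Zero-point energy is what vibrations hold even at absolute zero; where one molecule splits, some of its vibrations turn into translation and rotation of the two parts, which takes from the product side's zero-point energy. Over 8,144 computed steps of every class in which one molecule becomes two (up to 24 non-hydrogen atoms), the median correction is -3.8 kcal/mol, four in five from -5.0 kcal/mol to -2.4 kcal/mol; so a step of no known class is estimated by its electronic reaction energy less 3.8 kcal/mol, with 1.4 kcal/mol as the margin. The 226 steps counted for this class have their median correction at -4.8 kcal/mol, and four in five of the corrections lie between -5.1 kcal/mol and -4.6 kcal/mol; the step told here stands inside that range. With the class known, take 4.8 kcal/mol off a further step's electronic reaction energy to get the one with zero-point energy, with a margin of 0.3 kcal/mol (how far that range reaches from its median); both margins are on the correction between the two kinds of energy, neither on the level's own error. This step by the coarser rule: 42.0 kcal/mol, against 41.0 kcal/mol from the calculation, a gap of 1.0 kcal/mol, inside that rule's margin of 1.4 kcal/mol. With the class's median, 45.8 kcal/mol less 4.8 kcal/mol, the estimate for this step, 41.0 kcal/mol, meets the computed value to the tenth; of the two the class's rule lands nearer. On the same geometries the more reliable ωB97M-V/def2-TZVP gives this step an electronic reaction energy of +35.4 kcal/mol.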